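What sits on the tetrazole ring of the reactant, `CCC(=O)c1ccccc1-[c:8]1[n:9][n:2][n:4](C)[n:7]1`? The ring carbon C8 bears a benzene ring, and that benzene ring has a propanoyl group on the carbon next to the one bound to C8. The ring nitrogen N4 bears a methyl group.

What stands on the other side of the arrow? The product side holds two separate molecules, `CCC(=O)c1ccccc1[C:8]#[N+:7][N-:4]C` and `[N:9]#[N:2]`.

As drawn, from left to right, this step is a loss of dinitrogen from a 2-substituted tetrazole to a nitrile imine.

Which bonds are gone? C8-N9 breaks, and N4-N2 breaks. These two breaks open the ring at two places and set the pair N9 and N2 free as a molecule of its own. What remains of the ring on the larger product is an open chain of three atoms: C8, N7 and N4.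

Which bonds are new? Neither break joins two atoms that were apart in the reactant, and the drawing shows no newly bonded pair. The new bonds are new in order: C8-N7 rises to a triple bond, and N2-N9 rises to a triple bond in the departing dinitrogen.

Where do formal charges appear? They appear on the open chain, where N7 carries a formal positive charge and N4 a formal negative charge, which balance within that one molecule.

Each reaction energy is the difference between the separate, relaxed molecules of the two sides: what the product side has, less what the reactant side has; the class is one in which one molecule becomes two; everything here is at B3LYP-D3(BJ)/def2-SVP in the gas phase, the geometries and harmonic frequencies too.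

In electronic energy the reaction energy is 22.8 kcal/mol, with zero-point energy 17.7 kcal/mol: this step's correction comes to -5.1 kcal/mol.

Every vibration keeps some energy even at absolute zero, its zero-point energy; two molecules made from one have fewer vibrations together than the one had.

Taking every class together, over 8,144 computed steps in which one molecule becomes two, none larger than 24 non-hydrogen atoms, the corrections centre on a median of -3.8 kcal/mol, with four in five between -5.0 kcal/mol and -2.4 kcal/mol; a step of an unknown class can go by this: take 3.8 kcal/mol off its electronic reaction energy, give or take 1.4 kcal/mol.

Within the class, over 274 counted steps, the correction has its median at -5.2 kcal/mol; -5.4 kcal/mol to -4.8 kcal/mol holds four of five; this step's own correction lies inside that range.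

The class's rule gives a further step's reaction energy with zero-point energy as its electronic reaction energy less 5.2 kcal/mol, give or take 0.4 kcal/mol, that range's farthest reach from its median; what the margin covers is the correction's spread, not the error of a reaction energy.

On this step the coarser rule gives 19.0 kcal/mol against 17.7 kcal/mol computed: 1.3 kcal/mol apart, inside the coarser rule's margin of 1.4 kcal/mol.

With the class's median instead, 22.8 kcal/mol less 5.2 kcal/mol makes 17.6 kcal/mol, 0.1 kcal/mol away from the computed 17.7 kcal/mol, inside the class's margin of 0.4 kcal/mol; the nearer estimate is the class's.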